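Where, between open chain and ring, does the saddle point of this step lie? The step as drawn is `C/[C:7]([CH-:6][N+:5]#[C:2]c1cccc(C#N)c1)=[N:4]\C1CC1>>C[c:7]1[cH:6][n:5][c:2](-c2cccc(C#N)c2)[n:4]1C1CC1`. As drawn, from left to right, this step is a ring closure of a C-imidoyl nitrile ylide to an imidazole.

Start with the atoms of the open chain. C2 carries a phenyl ring with a cyano group, and the drawing joins it to N5 by a triple bond. N5 bears a formal positive charge, and its neighbour C6, with one hydrogen, bears a formal negative charge. C6 is attached to C7, which carries a methyl group and is double-bonded to N4. The cyclopropyl group stands on N4.

The imidazole of the product is a five-membered ring. Its ring atoms are C2, N4, C7, C6 and N5. C2-N4 is the one new bond, and no bond breaks. The drawing also rewrites three bonds: C2-N5 is triple on the left, C7-N4 is double and C6-C7 is single, and on the right all three belong to the imidazole ring.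

This leaves several questions open. How close are C2 and N4 at the saddle point? How much bond order has the new link acquired, and where do the three rewritten bonds stand? Does charge shift on the two atoms that join?

In what follows, bond orders are Wiberg bond orders in the IAO basis and charges are IAO charges, at B3LYP-D3(BJ)/def2-SVP. The optimised saddle structure has C2-N4 measuring 2.53 Å at the transition state, and the path ends with C2-N4 measuring 1.39 Å at the product end of the path. The new link shows a C2-N4 bond order of 0.19 at the transition state. In terms of progress, C2-N4 stands at 11% of its change in bond order. Around the ring, the saddle structure has a C2-N5 bond order of 1.98, a C6-C7 bond order of 1.14 and a C7-N4 bond order of 1.69.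

Turning to the charges, the calculation places 0.01 e on C2 at the reactant end of the path and 0.06 e on C2 at the transition state. The other joining atom carries -0.32 e on N4 at the reactant end of the path and -0.31 e on N4 at the transition state.

The opening question now has its answer: the saddle point is early.

How high is the climb to that point, and where does the step end? For the energies, unless something else is named, barriers are counted from the reactant at its lowest located minimum and given in electronic energy with zero-point energy, in the gas phase, at ωB97M-V/def2-TZVP//B3LYP-D3(BJ)/def2-SVP. The computed climb comes out as a barrier of 1.1 kcal/mol at ωB97M-V/def2-TZVP//B3LYP-D3(BJ)/def2-SVP in the gas phase, in electronic energy with zero-point energy, above the reactant at its lowest located minimum. The step closes with a -63.5 kcal/mol reaction energy at ωB97M-V/def2-TZVP//B3LYP-D3(BJ)/def2-SVP in the gas phase, in electronic energy with zero-point energy, between the reactant and the product, each at its lowest located minimum.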